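Two drawings to start: `C[C:4](/[CH:6]=[N:1]/O)=[CH:2]\N>>C[C:4]1=[CH:6][N:1](O)[CH:2]1N` and `O[C:8]1(O)[C:5](=[O:7])[CH2:11]1>>[O+:7]#[C-:5].O[C:8](O)=[CH2:11]`. I call them the first reaction and the second reaction, in that order. I take them one at a time and finish each before I move on.

The first reaction. What goes in? One open chain, `C[C:4](/[CH:6]=[N:1]/O)=[CH:2]\N`. I read it atom by atom. C4 sits in the middle and bears a methyl group. On one side C4 is joined by a single bond to C6, a carbon with one hydrogen. C6 is double-bonded to N1, and N1 bears a hydroxyl group. That end is an oxime. On the other side C4 is double-bonded to C2. C2 carries one hydrogen and an amino group. I now have two double bonds with one single bond between them, along the run N1, C6, C4, C2. The ends of that run are N1 and C2.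

What comes out? `C[C:4]1=[CH:6][N:1](O)[CH:2]1N`. The two ends have met. C2-N1 forms. That is the one new bond, and I find nothing that breaks. The other three bonds of the run shift. C4-C2 drops to a single bond. C4-C6 rises to a double bond. C6-N1 drops to a single bond. The product holds a ring of four atoms. The methyl group, the hydroxyl group and the amino group each stay on the atom that bore them. What is new at the end? A ring, a nitrogen N1 with three single bonds, and a saturated carbon C2 that now has two nitrogen neighbours. I commit to that picture. How high is the barrier to this closure, in each kind of energy?

The level is ωB97M-V/def2-TZVP on geometries from B3LYP-D3(BJ)/def2-SVP in the gas phase throughout; each barrier is counted from the minimum at the reactant end of the path. The frequencies at B3LYP-D3(BJ)/def2-SVP give the zero-point and thermal terms; the temperature is 298.15 K. For the first reaction, in kcal/mol: 32.9 in electronic energy, 32.5 with zero-point energy, 31.8 as an enthalpy, 33.6 as a free energy (harmonic, 1 atm), 33.4 as a free energy (low modes after Grimme, 1 M).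

The second reaction. What goes in? Again one molecule, `O[C:8]1(O)[C:5](=[O:7])[CH2:11]1`. It is a ring of three carbons. C5 is the carbonyl carbon, double-bonded to O7, and O7 stands outside the ring. C11 is a methylene group. C8 bears two hydroxyl groups.

What comes out? Two species, `[O+:7]#[C-:5]` and `O[C:8](O)=[CH2:11]`. I check which ring bonds go. C8-C5 breaks. C11-C5 breaks. C5 leaves with O7 and with nothing else. That fragment is carbon monoxide, drawn with a triple bond, a formal negative charge on C5 and a formal positive charge on O7. The third ring bond stays. C8-C11 rises to a double bond. What remains is an alkene, with C11 at its methylene end and both hydroxyl groups still on C8. The ring is gone. I commit to that too. How high is the barrier to this loss of carbon monoxide, in the same five kinds of energy?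

From electronic energy to free energy, the second reaction's barrier in kcal/mol reads 29.2, 27.4 (zero-point energy added), 27.5 (enthalpy), 27.4 (free energy, harmonic, 1 atm), 27.3 (free energy, low modes after Grimme, 1 M).

Now I set the two side by side. The second reaction turns one molecule into two, the first reaction one into one; in neither is a hydrogen among the atoms whose bonds form or break. What else do the drawings show? The first reaction makes a ring; the second reaction takes one apart. The first reaction has one bond that forms and none that breaks. The second reaction has two bonds that break and none that forms. In each, four bonds change. The first reaction has two nitrogen atoms in its molecule; the second reaction has carbon, oxygen and hydrogen alone. Both starting molecules bear hydroxyl groups: one on nitrogen in the first reaction, two on one carbon in the second reaction. Formal charges appear in the second reaction's drawing alone, on carbon monoxide. The two differ in many things, then.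

What does zero-point energy do to each barrier? The calculation finds that adding zero-point energy moves the second reaction's barrier by -1.8 kcal/mol and the first reaction's by -0.4 kcal/mol: the second reaction's step is the lower by 1.4 kcal/mol. Next comes the step from enthalpy to free energy. What happens there? In the calculation, going from enthalpy to free energy (harmonic, 1 atm) moves the first reaction's barrier by +1.8 kcal/mol and the second reaction's by -0.1 kcal/mol: the first reaction's step is the higher by 1.9 kcal/mol. How do the two zero-point steps sit among other computed reactions of their own sort? Among the 5,363 computed reactions in which one molecule stays one the zero-point step has a median of -2.2 kcal/mol and its first and last tenth at -3.9 kcal/mol and -0.9 kcal/mol: the first reaction's, -0.4 kcal/mol, lies above the last. The second reaction's zero-point step, -1.8 kcal/mol, lies above the last tenth of the 1,588 computed reactions in which one molecule ends as more: median -4.2 kcal/mol, first and last tenth -6.1 kcal/mol and -2.3 kcal/mol. The standard state still has to change. From 1 atm to 1 M neither free-energy barrier moves: in each reaction one species becomes one saddle point. Which of the two barriers stands higher, at the start of the ladder and at its end? By the computed numbers, the first reaction's barrier is the higher in both: by 3.7 kcal/mol in electronic energy and by 6.1 kcal/mol in free energy (low modes after Grimme, 1 M), a gap wider by 2.4 kcal/mol. Is the order of the two zero-point steps common among such pairs? As in 66 of 100 pairs of this kind, the reaction whose molecule ends as more has the lower zero-point step.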